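I start with what is drawn. One partner is `O=[C:4]=[O:7]`: C4 sits between two oxygen atoms, and O7 is one of them. The other partner is `C=[CH:9][O:1]N`. Here O1 joins the vinyl carbon C9 to an amino group, and C9 is one end of a carbon-carbon double bond. The product is `C=[CH:9][O:7][C:4](=O)[O:1]N`. I compare the two sides. C4-O1 forms. C9-O7 forms. C9-O1 breaks. The drawn double bond C4-O7 drops to a single bond. The atoms C4, O1, C9 and O7 are the reacting atoms, and at the transition state they form a ring of four atoms. The amino group stays on O1 throughout, and the second oxygen on C4 stays doubly bonded.

What would one expect from the structures alone? The forecaster reasoned that O1 has lone pairs and should attack C4 as the nucleophilic end. It reasoned that negative charge would then gather on O7, and that O7 would swing over to C9 while C9-O1 gives way. The forecaster expected C4-O1 to change before C9-O7. The forecaster pictured a path in two stages over a single saddle. On the cost, the forecaster thought the carbon dioxide partner would be a poor electrophile. It thought O1 would be a weak nucleophile next to nitrogen and the vinyl group. The vinyl-oxygen bond was thought to be stiff, and the four-membered arrangement was expected to be awkward, so the barrier should lie above that of ordinary additions. The forecaster judged that the heaviest changes would come behind the first contact, and it concluded that the transition state would be central.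

Now I walk the path. I fix the conventions before any number: barriers are counted from the complex of the two partners; unless something else is named they are given in electronic energy, in the gas phase, at B3LYP-D3(BJ)/def2-SVP. Also, bond orders are Wiberg bond orders in the IAO basis and charges are IAO charges.

I stop at a point near the reactant end and look at all three bonds of the ring that form or break. 26% into the stretch of the path in which the bonds change, the electronic energy at B3LYP-D3(BJ)/def2-SVP in the gas phase stands at 36.5 kcal/mol above the complex of the two partners; C4-O1 is 1.78 Å long (bond order 0.32), C9-O7 is 2.25 Å long (0.04), C9-O1 is 1.48 Å long (0.89).

Where is the top? In the calculation the transition state lies at 62% of the stretch of the path in which the bonds change. The height there comes out as a barrier of 70.4 kcal/mol in electronic energy above the complex of the two partners at B3LYP-D3(BJ)/def2-SVP in the gas phase. A second level, on the same geometry, gives a barrier of 71.1 kcal/mol in electronic energy above the complex of the two partners at ωB97M-V/def2-TZVP//B3LYP-D3(BJ)/def2-SVP in the gas phase. On the height, the blind forecast of 45.0 kcal/mol for the barrier in electronic energy above the complex of the two partners at B3LYP-D3(BJ)/def2-SVP in the gas phase was 25.4 kcal/mol too low.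

Next I want the far side of the saddle. I look again at the two new contacts and at the old link from C9. 75% into the stretch of the path in which the bonds change, the electronic energy at B3LYP-D3(BJ)/def2-SVP in the gas phase stands at 63.3 kcal/mol above the complex of the two partners; C4-O1 is 1.43 Å long (bond order 0.86), C9-O7 is 1.74 Å long (0.67), C9-O1 is 1.92 Å long (0.23).

How do the two new bonds compare at the saddle itself? The bond orders say that at the transition state, C9-O7 is less advanced than C4-O1. I also note the midpoints: C4-O1 is half changed at 45% of the stretch of the path in which the bonds change, and C9-O7 is half changed at 65% of that stretch.

Turning to the sequence along the whole path: the blind forecast that C4-O1 would change before C9-O7 along the path has the numbers leaning its way: they put C4-O1 ahead, though not by enough on every measure for a firm call. The forecast that the path would run in two stages does not hold: along the path the bonds change in one stage. As for the place of the saddle, the forecast that the transition state would be central holds: judged by how far the bond changes have come, the transition state is central.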